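Start with the first partner, `[BH3-:6][NH3+:5]`. Boron B6 carries three hydrogens, H6 among them, and bears the formal minus charge. Its neighbour N5 also carries three hydrogens, H5 among them, and bears the formal plus charge. The second partner is `COc1ccccc1[N:8]=[CH2:7]`. Its methylene end, C7, is double-bonded to N8, and N8 sits on an aryl ring with a methoxy group in the ortho position. The whole change is `[BH3-:6][NH3+:5].COc1ccccc1[N:8]=[CH2:7]>>[BH2:6][NH2:5].COc1ccccc1[NH:8][CH3:7]`. The step drawn here, read from left to right, is a transfer of two hydrogens from an amine borane to an imine. The bonds H5-N5 and B6-H6 break, H5-N8 and H6-C7 form, and C7-N8 drops to a single bond.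

The forecaster reasoned that the hydrogen on boron would go over as a hydride to the electrophilic imine carbon, and that the acidic hydrogen on nitrogen would go to the basic imine nitrogen. The forecaster expected a weak boron-hydrogen bond and a cyclic array with small charge separation to keep the climb in check. The forecaster judged the change on the borane side to be only mildly exothermic, while it judged the loss of the carbon-nitrogen double bond to be clearly exothermic. It thought the aryl ring on N8 would take a little off that slope through conjugation. It expected the step to run downhill on balance.

Now the height of the climb. Energies are given in electronic energy at ωB97M-V/def2-TZVP//B3LYP-D3(BJ)/def2-SVP in the gas phase, unless something else is named, and a barrier is counted from the separated molecules. For this step the calculation gives a barrier in electronic energy above the separated molecules at ωB97M-V/def2-TZVP//B3LYP-D3(BJ)/def2-SVP in the gas phase that comes to 7.3 kcal/mol. The blind forecast of 22.0 kcal/mol for the barrier in electronic energy above the separated molecules at ωB97M-V/def2-TZVP//B3LYP-D3(BJ)/def2-SVP in the gas phase was 14.7 kcal/mol too high.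

A synthetic chemist rarely stops at bare electronic energy. With zero-point energy included, the saddle point shows a barrier in electronic energy with zero-point energy above the separated molecules at ωB97M-V/def2-TZVP//B3LYP-D3(BJ)/def2-SVP in the gas phase that comes to 6.6 kcal/mol. Enthalpy comes next, with a barrier in enthalpy above the separated molecules at ωB97M-V/def2-TZVP//B3LYP-D3(BJ)/def2-SVP in the gas phase that comes to 5.6 kcal/mol. Free energy brings a barrier in free energy (harmonic, 1 atm) above the separated molecules at ωB97M-V/def2-TZVP//B3LYP-D3(BJ)/def2-SVP in the gas phase that comes to 18.2 kcal/mol. The treatment of low modes after Grimme gives each vibration an entropy between that of a harmonic oscillator and that of a free rotor, closer to the rotor the softer the vibration, while zero-point energy and enthalpy stay harmonic. That treatment brings a barrier in free energy (low modes after Grimme, 1 atm) above the separated molecules at ωB97M-V/def2-TZVP//B3LYP-D3(BJ)/def2-SVP in the gas phase that comes to 18.6 kcal/mol. Then comes the standard state. The harmonic treatment now shows a barrier in free energy (harmonic, 1 M) above the separated molecules at ωB97M-V/def2-TZVP//B3LYP-D3(BJ)/def2-SVP in the gas phase that comes to 16.3 kcal/mol. The treatment after Grimme shows a barrier in free energy (low modes after Grimme, 1 M) above the separated molecules at ωB97M-V/def2-TZVP//B3LYP-D3(BJ)/def2-SVP in the gas phase that comes to 16.7 kcal/mol.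

The starting point of the count is a choice as well. The two partners also form a complex, and that minimum gives a barrier in electronic energy above the complex of the two partners at ωB97M-V/def2-TZVP//B3LYP-D3(BJ)/def2-SVP in the gas phase that comes to 19.7 kcal/mol. The same complex yields a barrier in free energy (harmonic, 1 M) above the complex of the two partners at ωB97M-V/def2-TZVP//B3LYP-D3(BJ)/def2-SVP in the gas phase that comes to 19.7 kcal/mol.

What remains is where the step leads. The step has a reaction energy of -37.9 kcal/mol in electronic energy between the separate, relaxed molecules of the two sides at ωB97M-V/def2-TZVP//B3LYP-D3(BJ)/def2-SVP in the gas phase. The blind forecast of -24.0 kcal/mol for the reaction energy in electronic energy between the separate, relaxed molecules of the two sides at ωB97M-V/def2-TZVP//B3LYP-D3(BJ)/def2-SVP in the gas phase was 13.9 kcal/mol too high. The path has a reaction energy of -29.6 kcal/mol in electronic energy between the minima at the two ends of the path at ωB97M-V/def2-TZVP//B3LYP-D3(BJ)/def2-SVP in the gas phase. The same path shows a reaction energy of -29.4 kcal/mol in electronic energy between the minima at the two ends of the path at B3LYP-D3(BJ)/def2-SVP in the gas phase.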